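`COC(=O)[CH:9]=[N+:5]=[N-:7].C[C:6]#[C:1]Br>>COC(=O)[C@H:9]1[N:5]=[N:7][C:6](C)=[C:1]1Br`

`C[Si](C)(C)[CH:9]=[N+:5]=[N-:7].C[C:6]#[C:1]Br>>C[Si](C)(C)[C@H:9]1[N:5]=[N:7][C:6](C)=[C:1]1Br`

One class holds both reactions shown: taken from left to right as drawn, either one is a 1,3-dipolar cycloaddition of a diazo compound to an alkyne.

The methoxycarbonyl member and the trimethylsilyl member have the same alkyne on the left-hand side, with a triple bond C1-C6, bromine on C1 and a methyl group on C6. Beside it stands a diazo compound with the chain C9, N5, N7, in which C9 bears one hydrogen, N5 a positive formal charge and the terminal N7 a negative one. The right-hand side of each reaction holds one molecule with a ring of five atoms: C9, N5, N7, C6 and C1. Two bonds are present there that the left-hand side lacks: C9-C1 and N7-C6 form. No connection between atoms is gone. C9-N5 drops to a single bond, C1-C6 is a double bond in place of the triple bond, and the formal charges on N5 and N7 are gone. The one group changed is the substituent on C9: a methoxycarbonyl group, attached through its carbonyl carbon, in the methoxycarbonyl member, and a trimethylsilyl group, attached through silicon, in the trimethylsilyl member. On each side it sits directly on C9, an atom whose bonds change; on the right-hand side, C9 is the ring atom between N5 and C1.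

For both members the reaction energy is taken between the separate, relaxed molecules of the two sides, right-hand side less left-hand side; which member has the lower, that is the more negative, reaction energy is said only for differences above 1.0 kcal/mol; the four reaction energies are computed at B3LYP-D3(BJ)/def2-SVP for the gas phase; the same structures, optimised at B3LYP-D3(BJ)/def2-SVP, are used for both kinds of energy, and the harmonic frequencies come from that level; the conditions behind a free energy are an ideal gas at 1 atm for each molecule, and 298.15 K; both reactions join two molecules into one; the entropy lost with the free motion of two molecules enters only the free energy, with a plus sign. The reaction energies in electronic energy are -49.3 kcal/mol (the methoxycarbonyl member) and -60.7 kcal/mol (the trimethylsilyl member); the trimethylsilyl member's reaction energy is the lower of the two, by 11.4 kcal/mol. For the reaction energy in free energy the calculation returns -33.3 kcal/mol for the methoxycarbonyl member and -43.5 kcal/mol for the trimethylsilyl member; the trimethylsilyl member's reaction energy is the lower of the two, by 10.2 kcal/mol. The trimethylsilyl member's reaction energy less the methoxycarbonyl member's equals the energy of an exchange on paper, in which the trimethylsilyl member's reaction runs forwards and the methoxycarbonyl member's backwards. The methoxycarbonyl member's reaction energy shifts by +16.0 kcal/mol between electronic energy and free energy; the trimethylsilyl member's shifts by +17.2 kcal/mol; that takes the difference from -11.4 kcal/mol to -10.2 kcal/mol: a change of 1.2 kcal/mol. In this class, where 329 pairs of 315 reactions are counted, by size, reaction energies shift by 17.5 kcal/mol in the median and differences change by 0.5 kcal/mol; eight in ten differences change by no more than 1.3 kcal/mol; ranking is possible in electronic energy for 261 pairs: in free energy the ranking comes out the same in 231, opposite in none, too close to call in 30; this pair was itself counted. For a pair of the class that was not counted, estimate the difference in free energy by the one in electronic energy; eight times out of ten the two lie within 1.3 kcal/mol; the lower member stays the lower in 231 of 261 pairs that can be ranked; for a single reaction energy the median shift is 17.5 kcal/mol, two times the difference's 0.5 kcal/mol or more; the 1.3 kcal/mol reflects how the differences scatter, not how accurate the harmonic treatment is. In this pair the difference changes by 1.2 kcal/mol, within the rule's 1.3 kcal/mol; and the trimethylsilyl member keeps the lower reaction energy from electronic energy to free energy.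

How often such an estimate holds was counted on some computed cases of the class; for further cases it may hold less often.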